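In `CC/[CH:5]=[N+:1](/C)[O-:2]`, C5 carries an ethyl group and one hydrogen and is doubly bonded to N1. N1 carries a methyl group and a formal positive charge, and O2 on N1 carries a formal negative charge. In `c1coc(C[C:6]#[CH:4])n1`, the triple bond C6-C4 ends at C4, which carries one hydrogen, while C6 carries a methylene group joined to a five-membered ring that holds one oxygen and one nitrogen. The reaction as drawn is `CC/[CH:5]=[N+:1](/C)[O-:2].c1coc(C[C:6]#[CH:4])n1>>CC[C@@H:5]1[N:1](C)[O:2][CH:4]=[C:6]1Cc1ncco1`. The step drawn here, read from left to right, is a 1,3-dipolar cycloaddition of a nitrone to an alkyne. Two bonds form, C5-C6 and O2-C4, and the product contains a new five-membered ring made of C5, N1, O2, C4 and C6. C5-N1 drops to a single bond and C6-C4 drops to a double bond.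

The saddle point and the minima on both sides were optimised at B3LYP-D3(BJ)/def2-SVP in gas phase, and at the saddle point the reacting atoms form a ring of five atoms. Every other level is a single point on those geometries. How high is the barrier at the geometry's own level? What does each single point give for this saddle point, and what for the energy of the whole step? How far does each barrier stand from the one at the geometry's own level?

Unless something else is named, barriers are counted from the separated molecules and given in electronic energy, in the gas phase, at B3LYP-D3(BJ)/def2-SVP. The geometry's own level yields a barrier of 7.5 kcal/mol in electronic energy above the separated molecules at B3LYP-D3(BJ)/def2-SVP in the gas phase. The first single point delivers a barrier of 15.9 kcal/mol in electronic energy above the separated molecules at B3LYP/6-31G(d)//B3LYP-D3(BJ)/def2-SVP in the gas phase. The second single point yields a barrier of 12.9 kcal/mol in electronic energy above the separated molecules at B3LYP-D3(BJ)/def2-TZVP//B3LYP-D3(BJ)/def2-SVP in the gas phase. The third single point delivers a barrier of 14.7 kcal/mol in electronic energy above the separated molecules at M06-2X/def2-TZVP//B3LYP-D3(BJ)/def2-SVP in the gas phase.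

Now the energy of the whole step, taken between the minima. The geometry's own level yields a reaction energy of -51.2 kcal/mol in electronic energy between the separate, relaxed molecules of the two sides at B3LYP-D3(BJ)/def2-SVP in the gas phase. The first single point delivers a reaction energy of -44.0 kcal/mol in electronic energy between the separate, relaxed molecules of the two sides at B3LYP/6-31G(d)//B3LYP-D3(BJ)/def2-SVP in the gas phase. The second gives a reaction energy of -42.4 kcal/mol in electronic energy between the separate, relaxed molecules of the two sides at B3LYP-D3(BJ)/def2-TZVP//B3LYP-D3(BJ)/def2-SVP in the gas phase. The third yields a reaction energy of -46.9 kcal/mol in electronic energy between the separate, relaxed molecules of the two sides at M06-2X/def2-TZVP//B3LYP-D3(BJ)/def2-SVP in the gas phase.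

The barriers remain to be set against the geometry's own level, one single point at a time. With B3LYP-D3(BJ)/def2-SVP as the reference, B3LYP/6-31G(d)//B3LYP-D3(BJ)/def2-SVP gives a barrier, counted from the separated molecules, that is 8.4 kcal/mol higher, in electronic energy in the gas phase. For the second single point, with B3LYP-D3(BJ)/def2-SVP as the reference, B3LYP-D3(BJ)/def2-TZVP//B3LYP-D3(BJ)/def2-SVP gives a barrier, counted from the separated molecules, that is 5.4 kcal/mol higher, in electronic energy in the gas phase. For the third, with B3LYP-D3(BJ)/def2-SVP as the reference, M06-2X/def2-TZVP//B3LYP-D3(BJ)/def2-SVP gives a barrier, counted from the separated molecules, that is 7.2 kcal/mol higher, in electronic energy in the gas phase.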